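In `Clc1ccccc1/[CH:5]=[CH:8]\[CH2:4][O:7][C:3]#[N:1]>>Clc1ccccc1[C@H:5]([N:1]=[C:3]=[O:7])[CH:8]=[CH2:4]`, C5 carries a benzene ring with chlorine on the ring carbon next to the point of attachment, and a double bond joins C5 to C8. C8 is bonded to the methylene carbon C4, which holds O7, and O7 bears the cyano group made up of C3 and N1. On the right of the arrow, C5 holds N1 of an isocyanate group, while C8 and C4 form a vinyl group. N1-C5 forms and O7-C4 breaks; C4-C8 rises to a double bond, C8-C5 drops to a single bond, N1-C3 drops to a double bond, and C3-O7 rises to a double bond. As drawn, from left to right, this step is a [3,3]-sigmatropic rearrangement of an allylic cyanate or thiocyanate to an isocyanate or isothiocyanate.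

The saddle point, where the reacting atoms form a ring of six atoms, was located at B3LYP-D3(BJ)/def2-SVP in the gas phase, as were the minima on both sides. Every other level discussed here is a single point on those geometries. How high is the barrier at each level, and how far apart do the levels place it for this one saddle point? What follows is electronic energy at B3LYP-D3(BJ)/def2-SVP in the gas phase, with each barrier counted from the reactant at its lowest located minimum, wherever nothing else is named.

The shifts come first, one single point at a time. Set against B3LYP-D3(BJ)/def2-SVP, B3LYP-D3(BJ)/def2-TZVP//B3LYP-D3(BJ)/def2-SVP lowers the barrier, counted from the reactant at its lowest located minimum, by 1.9 kcal/mol; both barriers are in electronic energy in the gas phase. Next, set against B3LYP-D3(BJ)/def2-SVP, M06-2X/6-31G(d)//B3LYP-D3(BJ)/def2-SVP raises the barrier, counted from the reactant at its lowest located minimum, by 9.6 kcal/mol; both barriers are in electronic energy in the gas phase. The following pair of single points begins as this: set against B3LYP-D3(BJ)/def2-SVP, PBE0-D3(BJ)/def2-SVP//B3LYP-D3(BJ)/def2-SVP raises the barrier, counted from the reactant at its lowest located minimum, by 3.9 kcal/mol; both barriers are in electronic energy in the gas phase. In the other basis set, set against B3LYP-D3(BJ)/def2-SVP, PBE0-D3(BJ)/def2-TZVP//B3LYP-D3(BJ)/def2-SVP raises the barrier, counted from the reactant at its lowest located minimum, by 2.3 kcal/mol; both barriers are in electronic energy in the gas phase. Finally, set against B3LYP-D3(BJ)/def2-SVP, ωB97X-D/def2-SVP//B3LYP-D3(BJ)/def2-SVP raises the barrier, counted from the reactant at its lowest located minimum, by 7.6 kcal/mol; both barriers are in electronic energy in the gas phase.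

For the barriers themselves, the barrier in electronic energy above the reactant at its lowest located minimum in the gas phase, always with the saddle point and the minima on both sides as optimised at B3LYP-D3(BJ)/def2-SVP, comes to 17.8 kcal/mol at B3LYP-D3(BJ)/def2-SVP, 15.9 kcal/mol at B3LYP-D3(BJ)/def2-TZVP, 27.4 kcal/mol at M06-2X/6-31G(d), 21.7 kcal/mol at PBE0-D3(BJ)/def2-SVP, 20.1 kcal/mol at PBE0-D3(BJ)/def2-TZVP and 25.4 kcal/mol at ωB97X-D/def2-SVP.

Now the reaction energies, taken level by level. From reactant to product, the calculation places a reaction energy of -27.4 kcal/mol at B3LYP-D3(BJ)/def2-SVP in the gas phase, in electronic energy, between the reactant and the product, each at its lowest located minimum and a reaction energy of -25.4 kcal/mol at B3LYP-D3(BJ)/def2-TZVP//B3LYP-D3(BJ)/def2-SVP in the gas phase, in electronic energy, between the reactant and the product, each at its lowest located minimum. The next pair is a reaction energy of -21.5 kcal/mol at M06-2X/6-31G(d)//B3LYP-D3(BJ)/def2-SVP in the gas phase, in electronic energy, between the reactant and the product, each at its lowest located minimum and a reaction energy of -29.3 kcal/mol at PBE0-D3(BJ)/def2-SVP//B3LYP-D3(BJ)/def2-SVP in the gas phase, in electronic energy, between the reactant and the product, each at its lowest located minimum. The remaining two are a reaction energy of -26.8 kcal/mol at PBE0-D3(BJ)/def2-TZVP//B3LYP-D3(BJ)/def2-SVP in the gas phase, in electronic energy, between the reactant and the product, each at its lowest located minimum and a reaction energy of -28.5 kcal/mol at ωB97X-D/def2-SVP//B3LYP-D3(BJ)/def2-SVP in the gas phase, in electronic energy, between the reactant and the product, each at its lowest located minimum.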